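The step is drawn as `[Pd+:5](<-[OH:1][B-:3](O)([c:6]1ccc(cc1)F)O)(<-[P:4](C(C)(C)C)(C(C)(C)C)c1ccccc1-c1ccccc1)[c:2]1n(nc2c1ccc(O)c2)-c1ccc(O)cc1>>[Pd:5](<-[OH:1][B:3](O)O)(<-[P:4](c1c(cccc1)-c1ccccc1)(C(C)(C)C)C(C)(C)C)([c:2]1n(-c2ccc(cc2)O)nc2c1ccc(O)c2)[c:6]1ccc(F)cc1`. Read from its far end, the start opens at a fluorophenyl ring, which C6 ties to B3, a negatively charged boron that also holds a pair of hydroxy groups and O1, and O1 hands both its electrons to the positively charged Pd5. The step is a transmetalation from boron to palladium. Pd5 also holds C2 of an indazole, which carries a hydroxy group on its benzo ring and a hydroxyphenyl group on the nitrogen next to C2. The phosphine is biphenylyl di-tert-butylphosphine, bound through P4. The energies and geometries were obtained with OrbMol v2 (a neural network potential). In the end drawing, B3 holds oxygens alone, and O1 still gives its electrons to Pd5.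

Which group moves? C6 leaves B3 for Pd5. Is anything linking the travelling carbon to the metal before the step? The drawing leaves it out, but C6 bridges B3 and Pd5 from the start. How do the groups on the metal sit around it? At the transition state C6 stands opposite P4, and O1 opposite C2. At the saddle point the angle P4-Pd5-C6 is 167°, after the step 165°. How do the forming and breaking bonds run? Pd5-C6 runs from 2.34 Å through 2.13 Å at the saddle point to 2.04 Å. C6-B3 moves from 1.66 Å before the step to 1.99 Å at the saddle. Before the step the angle Pd5-C6-B3 is 84°, at the transition state 79°. What happens to the other bonds at the metal? Pd5-C2 goes from 1.98 Å before the step to 1.99 Å at the saddle and to 1.97 Å after the step. Pd5-O1 is 2.11 Å before the step and 2.14 Å in the transition structure. Before the step Pd5-P4 is 2.33 Å, at the transition state 2.39 Å, after the step 2.46 Å.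

What does the passage cost? The zero is the starting form, in gas-phase electronic energy, if nothing else is said. The path crosses a saddle point 8.7 kcal/mol above the start in electronic energy. One starting conformer underlies the barrier. The same crossing carries 7.6 kcal/mol as the free energy of activation at 298 K (low modes after Grimme). The step ends 10.5 kcal/mol below its start in electronic energy. In free energy at 298 K the end lies at -11.2 kcal/mol against the start. The potential imitates ωB97M-V with def2-TZVPD. That leaves 19.2 kcal/mol in electronic energy for the reverse step. The earlier and later steps of the cycle were not computed.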